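`CCOC(=O)c1ccc(/[C:8]([N:5]=[N+:6]=[N-:7])=[N:2]\C)cc1`

Start with what hangs on the reacting atoms: C8 carries a benzene ring, an azide chain attached through N5, and a double bond to N2, while N2 carries a methyl group. The drawing to keep in front of me: `CCOC(=O)c1ccc(/[C:8]([N:5]=[N+:6]=[N-:7])=[N:2]\C)cc1>>CCOC(=O)c1ccc(-[c:8]2[n:5][n:6][n:7][n:2]2C)cc1`. As drawn, from left to right, this step is an azide-tetrazole ring closure.

The azide chain runs N5, N6, N7 in a straight line of connectivity, with a formal plus charge on N6 and a formal minus charge on N7, the terminal nitrogen. Across the N2-C8 double bond, the methyl group and the benzene ring are drawn cis. The benzene ring is para-disubstituted, with an ethyl ester group on the ring carbon opposite the one bonded to C8.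

One new bond appears in the drawing: N2-N7 forms, joining the terminal nitrogen of the chain to the nitrogen that bears the methyl group. No bond breaks as drawn. In a Kekulé drawing of the product, N2-C8 and N5-N6 drop to single bonds and C8-N5 rises to a double bond. The product is a five-membered tetrazole ring made of C8, N5, N6, N7 and N2: four nitrogens in a row and one carbon. It has no formal charges. N2 now has three neighbours, namely C8, N7 and the methyl carbon, and the benzene ring on C8 sits on the ring atom next to it.

No structure was relaxed in a solvent model: each such model acts on the gas-phase geometries as they are; the zero of every barrier is the reactant at its lowest located minimum; barriers are told in electronic energy, at B3LYP-D3(BJ)/def2-SVP. This step's barrier stands at 13.1 kcal/mol in the gas phase and at 12.6 kcal/mol in a conductor-like polarizable continuum model of acetonitrile: a change of -0.5 kcal/mol. In the class as counted, 414 steps, this change of medium moves the barrier by -1.2 kcal/mol in the median; -1.8 kcal/mol to -0.5 kcal/mol covers eight of ten steps; this step, itself counted, lies at the upper edge of that span. Should a further step of the class come up, to get the barrier in the conductor-like model of acetonitrile, take 1.2 kcal/mol off the one in the gas phase; the margin on that is 0.7 kcal/mol, the farthest that the span runs from its median; no error of a continuum model is in that margin, only the spread of the shift; more than half of the median shift is margin here (0.7 kcal/mol of 1.2 kcal/mol): the direction carries to a further step, the size much less so. This step's barrier by the rule is 13.1 kcal/mol less 1.2 kcal/mol, which is 11.9 kcal/mol; computed in the conductor-like model of acetonitrile, the barrier is 12.6 kcal/mol, a distance of 0.7 kcal/mol, inside the margin; without the 1.2 kcal/mol of the rule the gap is 0.5 kcal/mol, the smaller of the two: here the 1.2 kcal/mol takes the estimate further off.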